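What is actually drawn? The nitrone `[CH2:2]=[N+:8]([O-:3])C1CC1` carries a cyclopropyl group on N8, and the nitrone `C=[N+]([O-])CC` carries an ethyl group on the same atom. Each meets the same alkene, `C[C:7](C)=[CH:4]OC(F)(F)F`, which has two methyl groups on C7 and a trifluoromethoxy group on C4. For the cyclopropyl member the reaction reads `C1CC1[N+:8](=[CH2:2])[O-:3].C[C:7](C)=[CH:4]OC(F)(F)F>>C[C:7]1(C)[CH2:2][N:8](C2CC2)[O:3][C@@H:4]1OC(F)(F)F`, and the ethyl member differs from it in the group on N8 alone. C2-C7 forms and O3-C4 forms. In the drawing, C7-C4 drops to a single bond and C2-N8 drops to a single bond. The product contains a ring of five atoms.

Where does the change sit? The varied group stands on N8, the middle atom of the dipole. N8 forms no new bond, yet it sits next to C2 and O3, and each of those atoms forms one.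

What should such a change do to the barrier? The forecaster reasoned that cyclopropyl would be a somewhat stronger donor into the nitrone than ethyl. It reasoned that the main orbital interaction would use the empty orbital of the nitrone, and that a donor on nitrogen would work weakly against it. It expected the approach in the ethyl member to be slightly more open as well. The forecaster judged that these small effects would nearly cancel. It expected the two barriers to come out about the same, with ethyl marginally lower.

Here the level is ωB97M-V/def2-TZVP//B3LYP-D3(BJ)/def2-SVP in the gas phase, energies are told in electronic energy and a barrier is measured from the separated molecules, save where something else is named. The blind forecast that the two barriers would come out about the same does not hold: the barrier in electronic energy above the separated molecules at ωB97M-V/def2-TZVP//B3LYP-D3(BJ)/def2-SVP in the gas phase for the cyclopropyl member, 17.8 kcal/mol, is higher than that for the ethyl member, 15.7 kcal/mol. On the size of the separation, the blind forecast of 0.4 kcal/mol for the gap between the two barriers in electronic energy above the separated molecules at ωB97M-V/def2-TZVP//B3LYP-D3(BJ)/def2-SVP in the gas phase came out 1.7 kcal/mol too small. Stated from one member to the other, the barrier in electronic energy above the separated molecules at ωB97M-V/def2-TZVP//B3LYP-D3(BJ)/def2-SVP in the gas phase of the cyclopropyl member lies 2.1 kcal/mol above that of the ethyl member.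

A barrier alone leaves open what happens at the saddle point, so each structure has to be examined. The transition state of each member is endo, with five reacting atoms in its ring. The group on N8 stands beside C2, the carbon end of the dipole. The next bond to ask about is C2-C7. How long is it in each member? The cyclopropyl member has a C2-C7 distance of 2.13 Å at the transition state of the cyclopropyl member, and the ethyl member has a C2-C7 distance of 2.16 Å at the transition state of the ethyl member.

What about O3-C4 and the charges on the reacting atoms? The charges are IAO charges and the bond orders are of Wiberg's kind, in the IAO basis, at B3LYP-D3(BJ)/def2-SVP. On these quantities, the two members are about the same in the O3-C4 distance, the charge on C2, the charge on O3, the charge on C7 and the charge on C4, all at the transition state.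

Where on the path do the two saddle points lie? The transition state is early in both members.

Where does the step end? The reaction energy in electronic energy between the separate, relaxed molecules of the two sides at ωB97M-V/def2-TZVP//B3LYP-D3(BJ)/def2-SVP in the gas phase for the ethyl member, -40.4 kcal/mol, and that for the cyclopropyl member, -40.7 kcal/mol, are about the same.

And what do the barriers look like with the method that gave the geometries? The barrier in electronic energy above the separated molecules at B3LYP-D3(BJ)/def2-SVP in the gas phase for the ethyl member, 9.1 kcal/mol, is lower than that for the cyclopropyl member, 11.4 kcal/mol.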